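Start with the two ends of `c1ccc([CH:1]=[N+:6]=[N-:4])cc1.FC(F)C[C:5]#[CH:8]>>FC(F)C[C:5]1=[CH:8][N:4]=[N:6][C@H:1]1c1ccccc1`. The diazo carbon C1 carries a phenyl ring and one hydrogen, and N6 stands between C1 and the terminal N4. On the alkyne, C8 is the terminal carbon with its hydrogen, and C5 carries a methylene group, on which sits a carbon with two fluorines. C1-C5 forms and N4-C8 forms, and a ring of five atoms closes: C1, C5, C8, N4 and N6. C1-N6 drops to a single bond. In the drawn product C5 and C8 are joined by a double bond, and N4 and N6 by another.

As drawn, from left to right, this step is a 1,3-dipolar cycloaddition of a diazo compound to an alkyne.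

How high is the saddle point between these two ends, and how far does its height depend on what is counted? Any answer needs a stated convention. The setting, unless another is named: electronic energy, ωB97M-V/def2-TZVP//B3LYP-D3(BJ)/def2-SVP, the gas phase, with a barrier measured from the separated molecules. The calculation finds a barrier of 15.0 kcal/mol in electronic energy above the separated molecules at ωB97M-V/def2-TZVP//B3LYP-D3(BJ)/def2-SVP in the gas phase.

What becomes of that number once the vibrations enter? With zero-point energy, the step has a barrier of 16.2 kcal/mol in electronic energy with zero-point energy above the separated molecules at ωB97M-V/def2-TZVP//B3LYP-D3(BJ)/def2-SVP in the gas phase. Enthalpy is the next kind of energy, and here the step has a barrier of 15.7 kcal/mol in enthalpy above the separated molecules at ωB97M-V/def2-TZVP//B3LYP-D3(BJ)/def2-SVP in the gas phase. Set beside the geometry's own level, the barrier, counted from the separated molecules, moves by 0.7 kcal/mol when enthalpy takes the place of electronic energy at B3LYP-D3(BJ)/def2-SVP in the gas phase: the two values count as about the same.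

And with free energy? The computed value is a barrier of 29.3 kcal/mol in free energy (harmonic, 1 atm) above the separated molecules at ωB97M-V/def2-TZVP//B3LYP-D3(BJ)/def2-SVP in the gas phase. On the geometry's own level, the barrier, counted from the separated molecules, rises by 14.3 kcal/mol when free energy (harmonic, 1 atm) takes the place of electronic energy at B3LYP-D3(BJ)/def2-SVP in the gas phase.

How are the soft vibrations handled? The treatment of low modes after Grimme gives each vibration an entropy between that of a harmonic oscillator and that of a free rotor, the softer the vibration the closer to the rotor, while zero-point energy and enthalpy stay harmonic. Under this treatment the saddle point carries a barrier of 30.2 kcal/mol in free energy (low modes after Grimme, 1 atm) above the separated molecules at ωB97M-V/def2-TZVP//B3LYP-D3(BJ)/def2-SVP in the gas phase.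

What does the standard state do to these two free energies? The harmonic treatment now gives a barrier of 27.4 kcal/mol in free energy (harmonic, 1 M) above the separated molecules at ωB97M-V/def2-TZVP//B3LYP-D3(BJ)/def2-SVP in the gas phase. The low modes after Grimme give a barrier of 28.3 kcal/mol in free energy (low modes after Grimme, 1 M) above the separated molecules at ωB97M-V/def2-TZVP//B3LYP-D3(BJ)/def2-SVP in the gas phase.

One question about the barrier remains: what happens when the structures stay as they are and only the method of the energy changes? Keeping the structures of the saddle point and of the minima on both sides as B3LYP-D3(BJ)/def2-SVP gave them, the barrier in electronic energy above the separated molecules in the gas phase is 10.0 kcal/mol at B3LYP-D3(BJ)/def2-SVP, 12.4 kcal/mol at M06-2X/6-31G(d), 14.9 kcal/mol at ωB97X-D/6-311+G(d,p), 13.4 kcal/mol at ωB97X-D/def2-SVP and 15.0 kcal/mol at ωB97M-V/def2-TZVP.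

Three of these levels can be set against the one that produced the geometries. From B3LYP-D3(BJ)/def2-SVP to M06-2X/6-31G(d)//B3LYP-D3(BJ)/def2-SVP the barrier, counted from the separated molecules, rises by 2.4 kcal/mol; both barriers are in electronic energy in the gas phase. Then, from B3LYP-D3(BJ)/def2-SVP to ωB97X-D/def2-SVP//B3LYP-D3(BJ)/def2-SVP the barrier, counted from the separated molecules, rises by 3.4 kcal/mol; both barriers are in electronic energy in the gas phase. Finally, from B3LYP-D3(BJ)/def2-SVP to ωB97X-D/6-311+G(d,p)//B3LYP-D3(BJ)/def2-SVP the barrier, counted from the separated molecules, rises by 4.9 kcal/mol; both barriers are in electronic energy in the gas phase.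

Where does the step end, once the ring stands? The step shows a -43.2 kcal/mol reaction energy in electronic energy between the minima at the two ends of the path at B3LYP-D3(BJ)/def2-SVP in the gas phase. It also shows a -47.4 kcal/mol reaction energy in electronic energy between the minima at the two ends of the path at ωB97M-V/def2-TZVP//B3LYP-D3(BJ)/def2-SVP in the gas phase.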